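How far apart do two kinds of calculation put the barrier of this step, and what do I allow for on a next step like it?

Here is the step, and the groups on its reacting atoms can be read straight off it: `Fc1cccc([C:2](=[O:6])[N-:5][N+:1]#[C:3]c2ccccc2)c1>>Fc1cccc(-[c:2]2[o:6][c:3](-c3ccccc3)[n:1][n:5]2)c1`.

As drawn, from left to right, this step is a ring closure of an N-acyl nitrile imine to a 1,3,4-oxadiazole.

Take the reactant along its chain. C2 is a carbonyl carbon: it carries O6 through a double bond, a phenyl ring with a fluorine meta to C2, and N5. N5 bears the formal negative charge and links C2 to N1. N1 bears the formal positive charge and is tied to C3 by a triple bond. C3 stands at the end of the chain, and its one substituent is a phenyl ring with no fluorine on it. The two formal charges cancel, so the molecule as a whole is neutral. O6, C2, N5, N1 and C3 stand in a row, and the two ends of that row, O6 and C3, have no bond between them as drawn.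

Now the changes. The new bond is C3-O6, which forms between the two ends of the row. C2-O6 drops to a single bond, C3-N1 drops from the triple bond to a double bond, and N5-C2 rises to a double bond. Neither aryl ring has a bond that changes. What is new in the product is the five-membered ring, in which O6 bridges C2 and C3, each still bearing its aryl ring, and the formal charges on N5 and N1 are gone.

On geometries from B3LYP-D3(BJ)/def2-SVP throughout: electronic energies in the gas phase, with barriers from the reactant at its lowest located minimum.

From B3LYP/def2-SVP to B3LYP-D3(BJ)/def2-SVP this step's barrier goes from 7.9 kcal/mol to 6.6 kcal/mol: by -1.3 kcal/mol.

The 49 steps of its class computed alike show -1.2 kcal/mol in the median for that change, eight of ten between -1.3 kcal/mol and -0.9 kcal/mol: this step lies at the lower edge of that span.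

What to allow for on a next step of this class computed alike: 0.3 kcal/mol around the barrier at B3LYP/def2-SVP with the class's median added, as in eight of ten or more of these steps.

This step's own sum, 6.7 kcal/mol, misses its barrier at B3LYP-D3(BJ)/def2-SVP by 0.1 kcal/mol: within the allowance; without the median added the miss is 1.3 kcal/mol; this step is itself among the 49 steps counted.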